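Take the step as drawn: `c1coc([C:5](/[CH:2]=[CH:6]/COC[CH:9]=[CH2:1])=[CH2:8])c1>>c1coc([C:5]2=[CH:2][C@@H:6]3COC[C@H:9]3[CH2:1][CH2:8]2)c1`. C5 carries a furan ring and the methylene end C8. C2 and C6 each carry one hydrogen, and C6 also bears a methylene that runs through an oxygen and a second methylene to C9. C9 holds one hydrogen and the methylene end C1. The drawing demands two new bonds, C6-C9 and C8-C1. C5-C8, C6-C2 and C9-C1 each drop to a single bond, and C2-C5 rises to a double bond. C5 keeps the furan ring. The product as drawn holds a six-membered ring of carbon atoms fused to a five-membered ring that contains the oxygen.

As drawn, from left to right, this step is an intramolecular Diels-Alder reaction.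

In the calculation, the ring fusion at the saddle point is trans. What has to be known about that saddle point? How high does it stand, and is the answer one number or several? A barrier says nothing until its terms are fixed. Unless something else is named, an energy here is an electronic energy at ωB97M-V/def2-TZVP on geometries from B3LYP-D3(BJ)/def2-SVP in the gas phase and a barrier is counted from the reactant at its lowest located minimum. The starting figure is a barrier that comes to 24.4 kcal/mol in electronic energy above the reactant at its lowest located minimum at ωB97M-V/def2-TZVP//B3LYP-D3(BJ)/def2-SVP in the gas phase.

Is the bare electronic figure the one to quote? With zero-point energy included, the step shows a barrier that comes to 25.0 kcal/mol in electronic energy with zero-point energy above the reactant at its lowest located minimum at ωB97M-V/def2-TZVP//B3LYP-D3(BJ)/def2-SVP in the gas phase. A second method offers a comparison of the same kind: at B3LYP-D3(BJ)/def2-SVP in the gas phase, electronic energy with zero-point energy in place of electronic energy moves the barrier, counted from the reactant at its lowest located minimum, by 0.6 kcal/mol: the two values count as about the same.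

What about thermal energy? The enthalpy of activation is the enthalpy of the saddle point minus the enthalpy of the reactant, with thermal energy included for both alongside zero-point energy. In enthalpy, the step has a barrier that comes to 23.8 kcal/mol in enthalpy above the reactant at its lowest located minimum at ωB97M-V/def2-TZVP//B3LYP-D3(BJ)/def2-SVP in the gas phase.

What happens once free energy takes the place of enthalpy? With the harmonic treatment, the calculation arrives at a barrier that comes to 27.6 kcal/mol in free energy (harmonic, 1 atm) above the reactant at its lowest located minimum at ωB97M-V/def2-TZVP//B3LYP-D3(BJ)/def2-SVP in the gas phase. The same comparison with the second method runs like this: at B3LYP-D3(BJ)/def2-SVP in the gas phase, free energy (harmonic, 1 atm) in place of electronic energy raises the barrier, counted from the reactant at its lowest located minimum, by 3.2 kcal/mol.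

Does the treatment of the low modes matter? With the low modes after Grimme, the figure is a barrier that comes to 26.8 kcal/mol in free energy (low modes after Grimme, 1 atm) above the reactant at its lowest located minimum at ωB97M-V/def2-TZVP//B3LYP-D3(BJ)/def2-SVP in the gas phase.

And the standard state? The harmonic treatment, taken at the other standard state, shows a barrier that comes to 27.6 kcal/mol in free energy (harmonic, 1 M) above the reactant at its lowest located minimum at ωB97M-V/def2-TZVP//B3LYP-D3(BJ)/def2-SVP in the gas phase. The low-mode treatment at that state shows a barrier that comes to 26.8 kcal/mol in free energy (low modes after Grimme, 1 M) above the reactant at its lowest located minimum at ωB97M-V/def2-TZVP//B3LYP-D3(BJ)/def2-SVP in the gas phase.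

Where does the step lead? The step has a reaction energy that comes to -43.5 kcal/mol in electronic energy between the minima at the two ends of the path at ωB97M-V/def2-TZVP//B3LYP-D3(BJ)/def2-SVP in the gas phase. It also has a reaction energy that comes to -41.0 kcal/mol in electronic energy between the minima at the two ends of the path at B3LYP-D3(BJ)/def2-SVP in the gas phase.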